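Which groups sit on the reacting atoms in `c1cc([C@H:3]2[CH:5]=[CH:7][O:6]2)ccn1>>c1cc(/[CH:3]=[CH:5]/[CH:7]=[O:6])ccn1`? C3 carries one hydrogen and a pyridine ring, attached through the ring carbon opposite the ring nitrogen. C5 and C7 carry one hydrogen each, and O6 carries nothing beyond its two ring bonds.

The step drawn here, read from left to right, is a four-electron ring opening of a 2H-oxete.

What is the molecule on the left? It is a four-membered ring of C3, C5, C7 and O6, with a double bond between C5 and C7. C3 is a stereocentre, drawn as one enantiomer.

What is the molecule on the right? It is an open chain with the pyridine ring at one end and an aldehyde group at the other. C3, C5, C7 and O6 stand in a row, and C7 is the aldehyde carbon. The double bond between C3 and C5 is drawn trans, with the pyridine ring and the aldehyde carbon on opposite sides.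

Which bonds are gone, and which are new? O6-C3 breaks, and the ring opens. No pair of atoms is newly joined: the new double bonds lie between atoms already bonded on the left. C5-C3 rises to a double bond. O6-C7 rises to a double bond. C7-C5 drops to a single bond.

The energies are electronic, in the gas phase; both levels are run on one set of geometries, from B3LYP-D3(BJ)/def2-SVP; a reaction energy is the difference between the reactant and the product, each at its lowest located minimum. This step's reaction energy reads -33.0 kcal/mol at B3LYP-D3(BJ)/def2-SVP and -27.7 kcal/mol at ωB97M-V/def2-TZVP; the shift is +5.3 kcal/mol. Over 319 counted steps of this class, the shift has its median at +4.3 kcal/mol; +2.6 kcal/mol to +5.8 kcal/mol holds eight of ten; this step, one of those counted, lies inside that span. On a further step of the class, add 4.3 kcal/mol to its reaction energy at B3LYP-D3(BJ)/def2-SVP to estimate the one at ωB97M-V/def2-TZVP; the margin is 1.7 kcal/mol (how far the span above reaches from its median); what the margin covers is the shift's spread among the counted steps, not the error of either level. Applied to this step, the rule turns -33.0 kcal/mol into -28.7 kcal/mol (plus 4.3 kcal/mol); the calculation at ωB97M-V/def2-TZVP has -27.7 kcal/mol; 1.0 kcal/mol apart, inside the margin.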